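Trace the step `C[C:2](=[S:8])[O:5][c:1]1ccccc1-c1cc(F)cc(F)c1>>C[C:2]([S:8][c:1]1ccccc1-c1cc(F)cc(F)c1)=[O:5]` from the reactant end of the path to the product end, naming the bonds that change, the position of the transition state and the height of the barrier.

The reactant end holds `C[C:2](=[S:8])[O:5][c:1]1ccccc1-c1cc(F)cc(F)c1`. Here C1 is a carbon of a benzene ring, and it is bonded to O5. O5 is bonded in turn to C2, which carries a methyl group and a double bond to S8. S8 is bonded to C2 alone. The ring carbon next to C1 bears a second benzene ring, and that ring holds two fluorine atoms, each meta to the bond between the rings.

The step drawn here, read from left to right, is a 1,3 shift of an aryl group from oxygen to sulfur in O-aryl thiono compounds.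

The product end holds `C[C:2]([S:8][c:1]1ccccc1-c1cc(F)cc(F)c1)=[O:5]`. Here C1 is bonded to S8, and C2 carries the methyl group, a double bond to O5 and a single bond to S8. Reading the two drawings against each other gives the changes. C1-S8 forms and C1-O5 breaks. O5-C2 rises to a double bond, and C2-S8 drops to a single bond. C2 stays bonded to both O5 and S8 on both sides of the drawing. The ring around C1 stays intact on both sides, so C1 exchanges O5 for S8 as its partner.

Two matters are open: where the transition state lies on the path, and how high the barrier stands. The path has a single stage. What follows is electronic energy at B3LYP-D3(BJ)/def2-SVP in the gas phase, with each barrier counted from the minimum at the reactant end of the path, wherever nothing else is named. Bond orders are Wiberg bond orders in the IAO basis and charges are IAO charges.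

Where does the transition state lie? The transition state is reached at 50% of the stretch of the path in which the bonds change. The atoms to look at there are C1, S8 and O5. In the calculation, the point at 50% of the stretch of the path in which the bonds change has an electronic energy at B3LYP-D3(BJ)/def2-SVP in the gas phase of 41.8 kcal/mol above the minimum at the reactant end of the path, with 2.30 Å for C1-S8 (bond order 0.54), 1.88 Å for C1-O5 (0.43).

How far have the bond changes come at that transition state? Judged by how far the bond changes have come at the transition state, 54% on average (under 40% early, over 60% late), the transition state is central; the per cent of the stretch says where it lies on the way, which is another measure.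

How high is the barrier? The calculation gives a barrier that comes to 41.8 kcal/mol in electronic energy above the minimum at the reactant end of the path at B3LYP-D3(BJ)/def2-SVP in the gas phase, next to a barrier that comes to 43.9 kcal/mol in electronic energy above the minimum at the reactant end of the path at ωB97M-V/def2-TZVP//B3LYP-D3(BJ)/def2-SVP in the gas phase.

Then the bonds to read are again C1-S8 and C1-O5. Along the computed path, the point at 98% of the stretch of the path in which the bonds change has an electronic energy at B3LYP-D3(BJ)/def2-SVP in the gas phase of 16.1 kcal/mol above the minimum at the reactant end of the path, with 1.98 Å for C1-S8 (bond order 0.94), 2.28 Å for C1-O5 (0.04).

The path goes on beyond the point at 98% of that stretch: the energy there is still 25.4 kcal/mol above the minimum at the product end of the path. For the whole step the calculation has a reaction energy that comes to -9.3 kcal/mol in electronic energy between the minima at the two ends of the path at B3LYP-D3(BJ)/def2-SVP in the gas phase.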